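Start with what is drawn, and only with that: `C/[C:5](C1OCCO1)=[S+:2]\[O-:9].FC(F)[C:1]#[CH:3]>>C[C@@:5]1(C2OCCO2)[S:2][O:9][C:1](C(F)F)=[CH:3]1`. In `C/[C:5](C1OCCO1)=[S+:2]\[O-:9]`, C5 carries a methyl group and a five-membered dioxolane ring, attached through the ring carbon that stands between the two ring oxygens. C5 is doubly bonded to S2, which bears a formal positive charge, and S2 holds O9, which bears a formal negative charge. In `FC(F)[C:1]#[CH:3]`, C1 carries the difluoromethyl group, and C3 is the terminal alkyne carbon with its single hydrogen.

As drawn, from left to right, this step is a 1,3-dipolar cycloaddition of a sulfine (a thiocarbonyl oxide) to an alkyne.

What can the drawing alone establish? Two bonds form: C5-C3 and O9-C1. They close a ring of five atoms, in the order C5, S2, O9, C1, C3, and this ring is the one in `C[C@:5]1(C2OCCO2)[CH:3]=[C:1](C(F)F)[O:9][S:2]1`. C5-S2 drops to a single bond. C3-C1 is drawn as a triple bond on the left and as a double bond on the right. So in the drawn product, the carbon with the difluoromethyl group is bonded to O9, and the carbon with the hydrogen is bonded to C5, which now has four different neighbours. The dioxolane ring and the methyl group are drawn alike on both sides.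

A drawing of the two ends says nothing about the way between them, so three questions stay open. Where on the path does the transition state lie? How high is the barrier? Do the two new bonds change together, or one after the other?

A careful reader will want the terms fixed before any number is admitted. Here, barriers are counted from the complex of the two partners; unless something else is named they are given in electronic energy, in the gas phase, at B3LYP-D3(BJ)/def2-SVP. Likewise, the bond orders are of Wiberg's kind, in the IAO basis.

Take the position of the saddle point. The transition state comes at 39% of the stretch of the path in which the bonds change. And what do the bonds themselves say of that position? Judged by how far the bond changes have come, the transition state is early.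

What has to be inspected at the saddle point is the pair of new contacts, C5 to C3 and O9 to C1. 39% into the stretch of the path in which the bonds change, the electronic energy at B3LYP-D3(BJ)/def2-SVP in the gas phase stands at 20.7 kcal/mol above the complex of the two partners; C5-C3 is 2.19 Å long (bond order 0.35), O9-C1 is 2.14 Å long (0.29).

How high is the barrier, then, and can one method be trusted with the answer? The step has a barrier in electronic energy above the complex of the two partners at B3LYP-D3(BJ)/def2-SVP in the gas phase that comes to 20.7 kcal/mol. Beside it stands a barrier in electronic energy above the complex of the two partners at ωB97M-V/def2-TZVP//B3LYP-D3(BJ)/def2-SVP in the gas phase that comes to 27.0 kcal/mol.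

The question of order still needs its own evidence, and a single point of the path cannot supply it. For each new bond, the place to ask for is the one where its change is at the midpoint. C5-C3 is half changed at 49% of the stretch of the path in which the bonds change, and O9-C1 is half changed at 57% of that stretch. Along the path the bonds change in one stage.

The same two contacts deserve one further look, at a point beyond the saddle. 96% into the stretch of the path in which the bonds change, the electronic energy at B3LYP-D3(BJ)/def2-SVP in the gas phase stands at 31.7 kcal/mol below the complex of the two partners; C5-C3 is 1.62 Å long (bond order 0.95), O9-C1 is 1.45 Å long (0.98). At 96% of that stretch the path is not yet at its end: the energy there lies 25.1 kcal/mol above the minimum at the product end of the path. The whole step has a reaction energy of -56.8 kcal/mol in electronic energy between the minima at the two ends of the path at B3LYP-D3(BJ)/def2-SVP in the gas phase. A basis as small as def2-SVP describes oxidised sulfur poorly. On the same geometries the more reliable ωB97M-V/def2-TZVP gives this step a reaction energy of -49.2 kcal/mol.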